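The groups at the reacting atoms can be read off the reaction as drawn, `O=c1o[cH:6][cH:9][c:1](C(F)(F)F)[cH:7]1.CO[C:4]#[CH:2]>>CO[C:4]1=[CH:2][C@@H:6]2OC(=O)[C@H:7]1[C:1](C(F)(F)F)=[CH:9]2`. As drawn, from left to right, this step is a Diels-Alder reaction of a 2-pyrone with an alkyne. The ring of the pyrone holds an oxygen atom and a carbonyl carbon, bonded to each other. The other four ring atoms are carbons, in the sequence C6, C9, C1, C7. C6 bears a hydrogen and the ring oxygen, and C7 bears a hydrogen and the carbonyl carbon. The trifluoromethyl group stands on C1, the neighbour of C7, and C9 carries one hydrogen. In the alkyne, C4 bears a methoxy group through its oxygen atom, and C2 is the terminal carbon with one hydrogen. Two bonds form. C7-C4 joins the methoxy-bearing alkyne carbon to the ring carbon beside the carbonyl carbon, and C6-C2 joins the terminal alkyne carbon to the ring carbon beside the ring oxygen. In the pyrone ring, C1-C9 rises to a double bond, while C7-C1 and C9-C6 each drop to a single bond. C4-C2, a triple bond in the alkyne, becomes a double bond. The product is bicyclic: a new ring of carbons, C7, C4, C2, C6, C9 and C1, is spanned between C6 and C7 by the bridge of ring oxygen and carbonyl carbon. C6 and C7 are now the bridgeheads, each with its hydrogen, and the trifluoromethyl group stands on a doubly bonded carbon. Geometries from B3LYP-D3(BJ)/def2-SVP; on them electronic energies in the gas phase, barriers from the separated molecules. 16.8 kcal/mol at B3LYP-D3(BJ)/def2-SVP, 20.8 kcal/mol at ωB97M-V/def2-TZVP: this step's barrier moves by +4.0 kcal/mol between the two. The class's own record, 163 steps computed alike: a median move of +4.7 kcal/mol, eight of ten from +4.0 kcal/mol to +7.1 kcal/mol: this step lies at the lower edge of that span. For a next step of this class computed alike: add the class's median to the barrier at B3LYP-D3(BJ)/def2-SVP and allow for 2.4 kcal/mol: in eight of ten or more of these steps the sum lay that near the barrier at ωB97M-V/def2-TZVP. This step's own sum, 21.5 kcal/mol, misses its barrier at ωB97M-V/def2-TZVP by 0.7 kcal/mol: within the allowance; with nothing added the two barriers lie 4.0 kcal/mol apart; this step is one of the 163 steps counted.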